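Look at the reaction as drawn, and keep your eye on the labelled atoms: `C/[C:2](C1CC1)=[S+:1]\[O-:7].COC(=O)[CH:5]=[CH2:9]>>COC(=O)[C@@H:5]1[O:7][S:1][C@@:2](C)(C2CC2)[CH2:9]1`. What sits on the reacting atoms? In the sulfine, C2 carries a methyl group and a cyclopropyl group and is doubly bonded to S1. S1 carries the formal plus charge, and O7, bonded to S1, carries the formal minus charge. You can read from the drawing that O7 stands on the same side of the C2-S1 double bond as the methyl group. In the alkene, methyl acrylate, C5 carries one hydrogen and the methyl ester group, while C9 is the methylene end of the C9-C5 double bond. As drawn, from left to right, this step is a 1,3-dipolar cycloaddition of a sulfine (a thiocarbonyl oxide) to an alkene.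

Which atoms pair up? Read the labels across the arrow: C2 with C9, and O7 with C5. Two bonds form, C2-C9 and O7-C5, so the sulfine carbon binds the methylene end, and the oxygen binds the carbon that holds the ester group. And the two double bonds? C2-S1 drops to a single bond, and C9-C5 drops to a single bond. At the saddle point the five reacting atoms S1, C2, C9, C5 and O7 form a ring, and the transition state is exo, with the ester carbonyl group s-cis to the C9-C5 double bond. What is new in the product, `COC(=O)[C@H:5]1[CH2:9][C@:2](C)(C2CC2)[S:1][O:7]1`? It has a saturated ring of five atoms. C2 now bears the methyl and cyclopropyl groups along with S1 and C9, C5 bears the ester group and one hydrogen along with O7 and C9, and neither S1 nor O7 carries a formal charge.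

The geometries come from B3LYP-D3(BJ)/def2-SVP; the barriers, electronic energies in the gas phase, count from the separated molecules. Between B3LYP-D3(BJ)/def2-SVP and ωB97M-V/def2-TZVP this step's barrier moves by +11.7 kcal/mol: from 9.6 kcal/mol to 21.3 kcal/mol. For that change the class's median is +11.7 kcal/mol over 423 steps computed alike; eight of ten lie between +10.7 kcal/mol and +12.6 kcal/mol; this step lies inside that span. What to allow for on a next step of this class computed alike: 1.0 kcal/mol around the barrier at B3LYP-D3(BJ)/def2-SVP with the class's median added, as in eight of ten or more of these steps. Held against this step: the sum, 21.3 kcal/mol, lies 0.0 kcal/mol from the barrier at ωB97M-V/def2-TZVP, 21.3 kcal/mol: inside the allowance.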